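What happens in `C=C/[CH:6]=[N+:7](/C)[O-:1].C[C:9]#[C:3]Br>>C=C[C@H:6]1[N:7](C)[O:1][C:3](Br)=[C:9]1C`, and how high is the barrier?

Start with the bonds. Two have to be made, C6-C9 and O1-C3, and none has to be broken outright. Two others change their order as drawn: C6-N7 drops to a single bond, and C9-C3 drops to a double bond. N7-O1 is drawn as a single bond on both sides of the arrow.

Now look at where those atoms sit. In the nitrone, C6, N7 and O1 stand in a row. C6 carries a hydrogen and the vinyl group, N7 carries the methyl group and the formal positive charge, and O1 carries the formal negative charge. In the other partner, C9 carries a methyl group, C3 carries the bromine, and a triple bond joins the two carbons. The two ends of the row, C6 and O1, are the atoms that take new bonds, and the two carbons of the triple bond are their partners. The labels fix the pairing: C6 goes to C9 and O1 goes to C3. So the bromine ends up on the carbon attached to oxygen, and the methyl group on the carbon next to C6.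

Walk round the product: C6, N7, O1, C3, C9 and back to C6 make a ring of five atoms, with the double bond between C3 and C9. The formal charges are gone from the drawing. C6 has become a stereocentre, bearing hydrogen, the vinyl group, N7 and C9. The vinyl group is drawn unchanged and stands outside the ring.

At the saddle point on the way to this product, the reacting atoms form a ring of five atoms. How high does that saddle point lie?

Energies are electronic, at B3LYP-D3(BJ)/def2-SVP; the barrier is counted from the complex of the two partners; each number in a solvent rests on single points at the gas-phase geometries and is set against the gas phase; 0.5 kcal/mol or less counts as about the same. For closing this ring, the calculation finds a barrier of 17.0 kcal/mol in the gas phase. In the conductor-like model acetonitrile raises the barrier by 2.0 kcal/mol and toluene raises it by 1.1 kcal/mol. In SMD acetonitrile raises the barrier by 1.2 kcal/mol and toluene raises it by 0.6 kcal/mol. The two continuum models part most for acetonitrile: SMD gives a barrier 0.8 kcal/mol lower than the conductor-like model. The charges are IAO charges. The labelled atoms are C6, which bears the vinyl group, N7 and O1 of the nitrone, and C9 and C3 of the other partner; at them C6-C9 and O1-C3 form, C6-N7 drops to a single bond, C9-C3 drops to a double bond, and N7-O1 is drawn single on both sides. The labelled atoms bear 0.30 e less charge, whatever its sign, at the transition state than at the reactant end of the path. In every 100 steps computed alike whose labelled atoms bear over 0.10 e less charge, signs aside, at the transition state, acetonitrile in the conductor-like model lowers the barrier in 31, raises it in 34 and leaves it about the same in 35: this step belongs to the 34 with the higher barrier; in SMD acetonitrile raises this step's barrier.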